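Which bonds change in `CN1[CH2:7][CH:2]=[CH:3][CH2:5]1>>Cn1[cH:7][cH:2][cH:3][cH:5]1.[H][H]`, and how high is the barrier of this step?

The bond to be made is H7-H5, and the bonds to be broken are H7-C7 and C5-H5. The step drawn here, read from left to right, is a loss of dihydrogen from a five-membered ring (a 1,4-elimination across the ring).

The reactant, `CN1[CH2:7][CH:2]=[CH:3][CH2:5]1`, is a five-membered ring of one nitrogen and four carbons, and a methyl group stands on the nitrogen. The ring nitrogen is bonded to C7 and to C5, and these two carbons are the methylene positions of the ring. Each bears two hydrogens: C7 carries H7 and one other, and C5 carries H5 and one other. C2 and C3 lie between them, joined by the one double bond of the ring, and each of them bears one hydrogen. The two hydrogens that leave therefore come from the two neighbours of the nitrogen, one from each. The second hydrogen on each of these carbons stays in place, and so does the methyl group. No bond to nitrogen is made or broken.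

H7 and H5 leave as one molecule, `[H][H]`. Three carbon-carbon bonds of the ring change their order: C7-C2 rises to a double bond, C3-C5 rises to a double bond, and C2-C3 drops to a single bond. The ring of the product, `Cn1[cH:7][cH:2][cH:3][cH:5]1`, is a pyrrole with the methyl group on its nitrogen, and C7 and C5 now bear one hydrogen each.

Electronic energies in the gas phase, barriers from the reactant at its lowest located minimum; both levels on geometries from B3LYP-D3(BJ)/def2-SVP. +2.2 kcal/mol: by so much this step's barrier moves from B3LYP-D3(BJ)/def2-SVP, 45.2 kcal/mol, to ωB97M-V/def2-TZVP, 47.4 kcal/mol. In its class, 149 steps computed alike, the same change comes to +2.8 kcal/mol in the median and to between +2.2 kcal/mol and +3.6 kcal/mol in eight of ten: this step lies at the lower edge of that span. Add the class's median to a barrier at B3LYP-D3(BJ)/def2-SVP: in eight of ten or more of these steps the sum lay within 0.8 kcal/mol of the barrier at ωB97M-V/def2-TZVP; on a next step of the class allow for as much. For this step too the sum came within the allowance: 48.0 kcal/mol, 0.6 kcal/mol from its barrier at ωB97M-V/def2-TZVP.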